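`O=[C:6]([CH:8]=[N+:4]=[N-:9])[CH2:1]CCc1ccccc1`

Which of the bonds C1-C8, C1-C6 and C8-N4 are made, and which are broken, in `O=[C:6]([CH:8]=[N+:4]=[N-:9])[CH2:1]CCc1ccccc1>>[N:9]#[N:4].O=[C:6]=[CH:8][CH2:1]CCc1ccccc1`?

The step drawn here, read from left to right, is a Wolff rearrangement.

What stands on the left? One molecule, a diazo ketone. C6 is its carbonyl carbon, bonded to the oxygen, to C8 and to C1. C8 bears one hydrogen and the diazo group. In that group N4 is the nitrogen bonded to C8 and carries the formal positive charge, while the terminal N9 carries the formal negative charge. C1 is a methylene carbon, the nearest to C6 of three methylene groups in a chain that ends at a phenyl ring.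

What stands on the right? Two molecules. One is dinitrogen, built from N4 and N9. The other is a ketene, in which C6 is bonded to the oxygen and to C8, and C8 bears its hydrogen and C1.

Which bonds are new, and which are gone? C1-C8 is the new bond, as C1 passes from C6 to C8. C1-C6 is lost, and C8-N4 breaks. C6-C8 rises to a double bond, and N4-N9 rises to a triple bond.

Electronic energies in the gas phase are used throughout; the geometries come from B3LYP-D3(BJ)/def2-SVP and stay the same at both levels; reaction energies are differences between the separate, relaxed molecules of the two sides.

The reaction energy of this step is -27.0 kcal/mol at B3LYP/def2-SVP, -20.9 kcal/mol at B3LYP-D3(BJ)/def2-SVP; that is a shift of +6.1 kcal/mol.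

Over 110 counted steps of this class, the same change of level shifts the reaction energy by +3.0 kcal/mol in the median, by +2.1 kcal/mol to +3.8 kcal/mol in eight of ten; among those counted, this step lies over that span.

For a further step in this class, add 3.0 kcal/mol to the value at B3LYP/def2-SVP, and the result estimates its reaction energy at B3LYP-D3(BJ)/def2-SVP; the margin is 0.9 kcal/mol (how far the span above reaches from its median); what the margin covers is the shift's spread among the counted steps, not the error of either level.

Applied to this step, the rule turns -27.0 kcal/mol into -24.0 kcal/mol (plus 3.0 kcal/mol), where B3LYP-D3(BJ)/def2-SVP gives -20.9 kcal/mol, a gap of 3.1 kcal/mol, outside the margin. With the geometries unchanged, a better level, ωB97M-V/def2-TZVP, gives this step a reaction energy of -32.0 kcal/mol.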